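The step as drawn is `o1nc(n[c:6]1[O-:4])-c1cccc(/N=c2/n(C)nc(-c3ccc(Cl)cc3)s2)c1.[CH3:3][Cl:7]>>[c:6]1(onc(n1)-c1cccc(/N=c2\sc(-c3ccc(cc3)Cl)nn2C)c1)[O:4][CH3:3].[Cl-:7]`.

One of the two five-membered rings of the substrate holds two nitrogens and one oxygen. C6 belongs to that ring and stands between its oxygen and a nitrogen. O4 is bonded to C6 and carries the formal negative charge. In the chloromethane, C3 bears three hydrogens and Cl7.

What happens here is an SN2 attack on an alkyl halide by an aryloxide.

Between the two sides O4-C3 forms and C3-Cl7 breaks, and the formal negative charge moves from O4 to Cl7.

How high is the barrier of this step? Which kind of energy does the answer use, and from which zero is it counted?

In what comes now, gas-phase electronic energy is meant, measured from the separate molecules, unless said otherwise. The neural network potential OrbMol v2 gave the geometries and energies.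

This step has a barrier of 4.5 kcal/mol in electronic energy above the separate molecules. The path began from one starting conformer.

What happens to this number when the bare electronic energy gives way to free energy? The soft vibrations need a word here: each vibration is placed between an oscillator and a free rotor, and the softer the vibration, the closer to the rotor.

Free energy (1 atm, 298 K, low modes after Grimme) instead of electronic energy lifts the barrier from the separate molecules by 12.5 kcal/mol. The step then has a barrier of 17.0 kcal/mol in free energy above the separate molecules.

Which zero does a barrier for two partners take: the two molecules apart, or the pair that they form with each other? How far apart do those two zeros lie?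

Counting from the two partners' complex instead of the isolated molecules puts 12.1 kcal/mol on the electronic barrier. The second zero gives a barrier of 16.6 kcal/mol in electronic energy above the complex of the two partners. With free energy in its place comes a barrier of 17.7 kcal/mol in free energy above the complex of both partners. The potential stands in for ωB97M-V with def2-TZVPD.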